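A: Which bonds form and break in this step? `[Au+:1]<-1(<-[C:3](#[C:5]1c1cnc(SCCCCc2ccccc2)nc1[NH2:4])C)<-[P:2](C)(C)C>>[Au:1]([C:5]1c2cnc(SCCCCc3ccccc3)nc2[NH2+:4][C:3]=1C)<-[P:2](C)(C)C`

B: In the drawing C3-N4 forms, and Au1-C3 breaks.

A: What sits on the metal?

B: At the start Au1 carries trimethylphosphine. The alkyne C5-C3 sits side-on on the same gold, with a methyl group on C3 and a pyrimidine ring on C5. The neighbouring ring carbon bears the amino group of N4, and a sulfur on the far side of the ring carries a chain ending in a phenyl group.

A: What kind of step is this?

B: The step is the closure of a five-membered ring by a neighbouring heteroatom on a gold-bound alkyne.

A: And the end form?

B: The new ring holds N4, C3, C5 and the pyrimidine carbons that link them, while gold remains on C5 with its phosphine. The system is a cation with one charge, taken without a counterion.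

A: What stands behind the numbers?

B: The origin of both geometries and energies is a neural network potential, OrbMol v2.

A: And how did the forecast reason?

B: The forecaster saw the structures, the type of step, the method and a remark on the start, but no number. The forecaster took the phosphine as a strong donor that made the gold fragment a mild rather than fierce activator and stabilised the vinyl-gold product. It judged N4 a poor nucleophile, its lone pair delocalised into the electron-poor diazine ring, and reasoned that attack had to break that conjugation and pyramidalise N4, which pushed the barrier above that of an ordinary aniline. It also found the geometry awkward: closure was endo, the linear alkyne had to bend inward before N4 reached C3, and the methyl on C3 added slight hindrance. For the end it weighed a positive charge on a tetrahedral ammonium nitrogen beside an electron-withdrawing ring, with nothing around to stabilise it, against a new carbon-nitrogen sigma bond, a strong gold-carbon sigma bond at C5 and released alkyne strain, and it judged that these roughly cancelled and left the step slightly uphill. From that uphill balance and the weak nucleophile it placed the saddle fairly late, with the gold slipped substantially toward C5.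

A: What did the calculation find for the forming bond?

B: C3-N4 is 2.27 Å in the transition state and 1.51 Å in the second minimum. The guess for C3-N4 in the transition structure, 1.90 Å, proved 0.37 Å too short.

A: And for the breaking bond?

B: Au1-C3 is 2.25 Å in the first minimum, 2.78 Å at the saddle point and 3.07 Å in the second minimum. The forecast of 2.70 Å for Au1-C3 in the transition state turned out 0.08 Å too short.

A: What happens along the rest of the framework?

B: Au1-C5 moves from 2.37 Å in the first minimum to 2.11 Å at the saddle point and to 2.07 Å in the second minimum. C5-C3 is 1.26 Å at the saddle, against 1.23 Å in the first minimum and 1.34 Å in the second minimum. In the first minimum the angle Au1-C5-C3 is 69°, at the transition state 108°, in the second minimum 128°. The angle P2-Au1-C5 is 177° at the transition state and 179° in the second minimum.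

A: And the energies?

B: OrbMol v2 approximates ωB97M-V/def2-TZVPD; a small network trained at this level on like steps corrected the electronic energies.

A: Counted from where?

B: The scale is gas-phase electronic energy, from the starting form. The path passes through a saddle point 19.5 kcal/mol above the start. The barrier is that of a single starting conformer. The forecast of 17.0 kcal/mol for the barrier proved 2.5 kcal/mol too low.

A: And the end form?

B: The end lies 3.3 kcal/mol below the start. That leaves 22.8 kcal/mol for the reverse step. The forecast of 3.0 kcal/mol for the end minus the start was 6.3 kcal/mol too high. Zero-point energy is left out of the electronic energies.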